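Student: If a paper quotes one barrier for this fragmentation, how does that number depend on the level at which it is evaluated?

Tutor: Let us begin with the bonds, read from `O[CH:4](O)[NH:3][CH2:8][CH3:9]>>O[C:4](O)=[NH:3].[CH2:9]=[CH2:8].[H][H]`. Three bonds break: C9-H9 breaks at the methyl end of the ethyl group, C8-N3 breaks between that group and the nitrogen, and C4-H4 breaks at the carbon that carries the two hydroxyl groups. One bond forms: H4-H9 forms, and it makes the hydrogen molecule `[H][H]`. Along the way C8-C9 rises to a double bond, which leaves `C=C`, and C4-N3 rises to a double bond, which leaves `N=C(O)O`. The single reactant `CCNC(O)O` ends as three fragments.

Now follow the atoms round: H9, C9, C8, N3, C4, H4 and back to H9. At the saddle point these reacting atoms form a ring of six atoms.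

The saddle point and the minima on both sides of it were optimised at B3LYP-D3(BJ)/def2-SVP, and every other level is a single point on those structures. What is open, then? How high is the barrier at the level of the geometries, what does each of the other levels give for it, and which way does each shift go? Before any energy we need a convention: energies are given in electronic energy at B3LYP-D3(BJ)/def2-SVP in the gas phase, unless something else is named, and a barrier is counted from the minimum at the reactant end of the path.

For this ring of breaking and forming bonds the calculation finds a barrier in electronic energy above the minimum at the reactant end of the path at B3LYP-D3(BJ)/def2-SVP in the gas phase that comes to 84.1 kcal/mol. The three fragments lie at a reaction energy in electronic energy between the minima at the two ends of the path at B3LYP-D3(BJ)/def2-SVP in the gas phase that comes to 32.1 kcal/mol.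

Take next the level that keeps the same basis set. It gives a barrier in electronic energy above the minimum at the reactant end of the path at B3LYP/def2-SVP//B3LYP-D3(BJ)/def2-SVP in the gas phase that comes to 85.5 kcal/mol. As for the shift, set against B3LYP-D3(BJ)/def2-SVP, B3LYP/def2-SVP//B3LYP-D3(BJ)/def2-SVP raises the barrier, counted from the minimum at the reactant end of the path, by 1.4 kcal/mol, both in electronic energy in the gas phase. The fragments come out with a reaction energy in electronic energy between the minima at the two ends of the path at B3LYP/def2-SVP//B3LYP-D3(BJ)/def2-SVP in the gas phase that comes to 31.0 kcal/mol.

Then come the two levels with the other basis set. One of them yields a barrier in electronic energy above the minimum at the reactant end of the path at M06-2X/def2-TZVP//B3LYP-D3(BJ)/def2-SVP in the gas phase that comes to 92.3 kcal/mol. In the comparison, set against B3LYP-D3(BJ)/def2-SVP, M06-2X/def2-TZVP//B3LYP-D3(BJ)/def2-SVP raises the barrier, counted from the minimum at the reactant end of the path, by 8.2 kcal/mol, both in electronic energy in the gas phase. Its value for the step as a whole is a reaction energy in electronic energy between the minima at the two ends of the path at M06-2X/def2-TZVP//B3LYP-D3(BJ)/def2-SVP in the gas phase that comes to 33.0 kcal/mol.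

For the remaining level the saddle point has a barrier in electronic energy above the minimum at the reactant end of the path at ωB97M-V/def2-TZVP//B3LYP-D3(BJ)/def2-SVP in the gas phase that comes to 91.8 kcal/mol. The products there stand at a reaction energy in electronic energy between the minima at the two ends of the path at ωB97M-V/def2-TZVP//B3LYP-D3(BJ)/def2-SVP in the gas phase that comes to 33.0 kcal/mol. And for its shift, set against B3LYP-D3(BJ)/def2-SVP, ωB97M-V/def2-TZVP//B3LYP-D3(BJ)/def2-SVP raises the barrier, counted from the minimum at the reactant end of the path, by 7.8 kcal/mol, both in electronic energy in the gas phase.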